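Here is the problem for today. Take the step `C[CH2:2][CH2:6][C:5](N)=O>>C[CH:2]=[CH2:6].N[CH:5]=O`, in which one molecule, `CCCC(N)=O`, gives two, `C=CC` and `NC=O`. How high is the barrier, and what is the reaction energy? The convention for the answer is this: barriers are counted from the reactant as the data set optimised it on its own; unless something else is named they are given in electronic energy, in the gas phase, at B3LYP-D3/TZVP. Bond orders and charges are ours, at B3LYP-D3(BJ)/def2-SVP on the geometries of the RGD1 data set; the energies are that set's own, at B3LYP-D3/TZVP; the set assigned the saddle point to this reaction with a trained classifier, and it reports no path followed from it at a DFT level.

Now the solution, and you begin with the drawn structures. In the reactant, C5 is the carbonyl carbon of the amide group, and it is bonded to the methylene carbon C6. C6 is bonded to C2, which bears H2 and a methyl group. In the products, C5 carries the former H2, and C2 and C6 are joined by a double bond. What has to change between these pictures? C6-C5 breaks and C2-H2 breaks. C5-H2 forms. C6-C2 rises to a double bond.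

Which atoms take part? Count them: H2, C2, C6 and C5. H2 sits on C2 in the reactant and on C5 in the product, and C6 lies between these two carbons, so the reacting atoms close a ring of four.

What does that ring look like at the saddle point? The calculation gives lengths of 1.26 Å for C5-H2 and 1.59 Å for C2-H2 and 1.80 Å for C6-C5 at the transition state. You can compare the two bonds to H2 directly: C2-H2 at the transition state, 1.59 Å, is longer than C5-H2, 1.26 Å.

How far has each bond changed there? For that you need bond orders, and a word on what they mean: the bond orders are of Wiberg's kind, in the IAO basis and the charges are IAO charges, at B3LYP-D3(BJ)/def2-SVP on the data set's geometries. For the two bonds that break, the bond order of C6-C5 at the transition state, 0.60, is larger than that of C2-H2, 0.27. As shares of the change, C2-H2 stands at 72% of its change in bond order at the transition state, and C6-C5 stands at 37% of its change in bond order. For the new bond, C5-H2 stands at 63% of its change in bond order. And the carbon-carbon bond against each of the bonds to hydrogen? The calculation says that at the transition state, C6-C5 is less advanced than C2-H2, and that C5-H2 is further along than C6-C5 at the transition state. The bond that becomes the double bond shows a bond order of 1.19 for C6-C2 at the transition state.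

Where does the transition state stand between the two sides? By the calculation, on average the three forming and breaking bonds stand at 57% of their change in bond order, and this is a central transition state.

Is charge separated across the bond that breaks? The calculation finds C6 with a charge of -0.38 e at the transition state and C5 with a charge of 0.36 e.

Now you have arrived at the question of the problem. How high is the climb through this ring of four? The calculation gives a barrier in electronic energy at B3LYP-D3/TZVP in the gas phase (above the reactant as the data set optimised it on its own) that comes to 102.3 kcal/mol. And how do the two sides compare? It gives a reaction energy of 26.4 kcal/mol in electronic energy at B3LYP-D3/TZVP in the gas phase (between the molecules of the two sides, each as the data set optimised it on its own). For the way back, propene and formamide face a reverse barrier in electronic energy at B3LYP-D3/TZVP in the gas phase (above the separate products, each as the data set optimised it on its own) that comes to 75.9 kcal/mol.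

In short: a barrier of 102.3 kcal/mol in electronic energy at B3LYP-D3/TZVP in the gas phase (above the reactant as the data set optimised it on its own); a reaction energy of 26.4 kcal/mol in electronic energy at B3LYP-D3/TZVP in the gas phase (between the molecules of the two sides, each as the data set optimised it on its own).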